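`Brc1ccc([C@@H:6]2[CH:4]=[CH:3][O:7]2)cc1`

A para-bromophenyl group sits on C6, the saturated ring carbon bonded to the ring oxygen O7, while C3 and C4 carry hydrogen as their sole substituents: `Brc1ccc([C@@H:6]2[CH:4]=[CH:3][O:7]2)cc1>>Brc1ccc(/[CH:6]=[CH:4]\[CH:3]=[O:7])cc1`. The step drawn here, read from left to right, is a four-electron ring opening of a 2H-oxete. The left side is a single neutral molecule, a cyclic enol ether with the aryl group on its saturated carbon. Its ring has four members: one oxygen and three carbons. The right side is a single open-chain molecule, an isomer of the reactant: an unsaturated aldehyde of the cinnamaldehyde family, with bromine para to the chain on the benzene ring. The one bond lost outright is O7-C6, which breaks, and the ring opens with it. Every bond new in the drawing of the product joins atoms that were already neighbours, as a double bond in place of a single one. O7-C3 rises to a double bond, and this is the aldehyde carbonyl, with C3 as its carbon. C4-C6 rises to a double bond, the alkene of the chain. C3-C4 drops to a single bond, and it links the carbonyl carbon to that alkene. C6 is a stereocentre on the left and a trigonal alkene carbon on the right, where the para-bromophenyl group and the formyl group stand cis across C4-C6. Everything here is at B3LYP-D3(BJ)/def2-SVP in the gas phase, the geometries and harmonic frequencies too; a reaction energy here is the product side's energy less the reactant side's, taken between the reactant and the product, each at its lowest located minimum; in this class one molecule becomes another; 298.15 K, every species an ideal gas at 1 atm. This step's reaction energy is -30.9 kcal/mol in electronic energy and -30.6 kcal/mol in free energy: a correction of +0.3 kcal/mol. The correction splits into +0.4 kcal/mol from zero-point energy and thermal enthalpy and -0.1 kcal/mol from the entropy term. Over 14,077 computed steps of every class in which one molecule becomes another (up to 26 non-hydrogen atoms), the median correction is 0.0 kcal/mol, four in five from -1.7 kcal/mol to +2.8 kcal/mol; without a class to go by, the estimate is the electronic reaction energy itself, give or take 2.8 kcal/mol. Set apart as this class, 319 counted steps show a median correction of -1.3 kcal/mol, with -2.0 kcal/mol to -0.7 kcal/mol for four in five; this step's own correction lies over that range. To estimate the reaction energy in free energy of a further step of this class, take 1.3 kcal/mol off its electronic reaction energy and allow 0.7 kcal/mol, that range's farthest reach from its median; it is the correction's spread that the margin measures: how accurate the reaction energy is at this level is another matter. This step by the coarser rule: -30.9 kcal/mol unchanged, against -30.6 kcal/mol from the calculation, a gap of 0.3 kcal/mol, inside that rule's margin of 2.8 kcal/mol. The class's rule on this step: -30.9 kcal/mol less 1.3 kcal/mol gives -32.2 kcal/mol, 1.6 kcal/mol from the computed -30.6 kcal/mol, outside the class's margin of 0.7 kcal/mol; on this step the rule by the count of molecules is the closer of the two. This step's electronic reaction energy is better taken from ωB97M-V/def2-TZVP, which on the same geometries gives -22.5 kcal/mol.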